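On the board we have `O=c1o[cH:1][cH:5][cH:4][cH:3]1.O=C[C:9](F)=[CH2:2]>>O=C[C@@:9]1(F)[C@H:3]2C(=O)O[C@H:1]([CH:5]=[CH:4]2)[CH2:2]1`. The forecaster pictured the six-membered lactone ring as a four-carbon diene with C1 and C3 as its ends. It reasoned that the fluorinated enal would supply C9 and C2. The step drawn here, read from left to right, is a Diels-Alder reaction of a 2-pyrone with an alkene. Partner A is `O=c1[cH:3][cH:4][cH:5][cH:1]o1`, which bears C1, C3, C4 and C5, and partner B is `[CH2:2]=[C:9](F)C=O`, which bears C2 and C9.

Let us take the drawing slowly before anything else. C1 stands next to the ring oxygen, and C3 stands next to the ring carbonyl carbon. C9 bears the fluorine and the aldehyde group, while C2 is the bare methylene end. Two bonds form, C1-C2 and C3-C9. In the ring, C4-C5 rises to a double bond, while C3-C4 and C5-C1 each drop to a single bond. The double bond C9-C2 drops to a single bond as well.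

Now we stay with the forecaster and ask what the climb should cost. The forecaster reasoned that the ring would pay some delocalization energy on the way to the transition state, which should push the barrier above that of an ordinary open diene. The forecaster expected the aldehyde group and the fluorine to activate the enal, and that should bring the barrier down again.

What should the saddle point look like? The forecaster assumed that C2 would be the most electron-poor end of the enal, so it should come close to C1, which the forecaster mistook for the electron-richer end of the diene; in this pyrone that end is C3. The forecaster argued that C9 would be less electrophilic with its two substituents, so C3-C9 should stay clearly longer than C1-C2. The forecaster reasoned that both forming bonds would still be long at the saddle point. It argued that forming two sigma bonds from two pi bonds should release energy, and that this would place the saddle point before the midpoint of the path. The forecaster concluded that the transition state would be early.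

Now we turn to the calculation. The computed saddle point carries a single imaginary frequency of 544i cm-1, and the path has a single stage. We start with the bond on the fluorinated carbon, where the optimised structure has C3-C9 measuring 2.52 Å at the transition state. The forecast of 2.60 Å for C3-C9 came out 0.08 Å too long, which counts as a hit. At the other end of the diene we find C1-C2 measuring 1.98 Å. The forecast of 2.15 Å for C1-C2 came out 0.17 Å too long. The path runs on to the adduct, which has C3-C9 measuring 1.57 Å at the product end of the path and C1-C2 measuring 1.54 Å.

Distances alone leave open how far the bonding has come, and for that question we need a convention: by bond order is meant the Wiberg bond order in the IAO basis, by charge the IAO charge, at B3LYP-D3(BJ)/def2-SVP. At the saddle point we read C3-C9 with a bond order of 0.23 at the transition state and C1-C2 with a bond order of 0.50. The ring of partner A has C4-C5 with a bond order of 1.48, beside C3-C4 with a bond order of 1.40 and C5-C1 with a bond order of 1.28. The alkene of partner B has C9-C2 with a bond order of 1.37. Measured against the two ends of the path, C3-C9 has covered 25% of the way to its product bond order, and C1-C2 has covered 51% of the way to its product bond order. On average the two forming bonds stand at 38% of their change in bond order. The blind forecast that the transition state would be early holds: this is an early transition state.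

Next we look at the motion that crosses the saddle: C3-C9 makes up 17% of the stretching of the two forming bonds in the imaginary mode, and C1-C2 makes up 83% of the stretching of the two forming bonds in the imaginary mode. Along the path C1-C2 changes before C3-C9. On the frontier orbitals of the two partners, the gap from the HOMO of partner B to the LUMO of partner A at B3LYP-D3(BJ)/def2-SVP, 5.7 eV, is larger than the gap from the HOMO of partner A to the LUMO of partner B at B3LYP-D3(BJ)/def2-SVP, 4.4 eV.

The energies remain for the end of the board. Unless something else is named, an energy here is an electronic energy at ωB97M-V/def2-TZVP on geometries from B3LYP-D3(BJ)/def2-SVP in the gas phase and a barrier is counted from the complex of the two partners. For the whole step the calculation returns a -26.0 kcal/mol reaction energy between the minima at the two ends of the path, in electronic energy at ωB97M-V/def2-TZVP//B3LYP-D3(BJ)/def2-SVP in the gas phase. The climb to the saddle point comes to a barrier of 23.9 kcal/mol above the complex of the two partners, in electronic energy at ωB97M-V/def2-TZVP//B3LYP-D3(BJ)/def2-SVP in the gas phase. The blind forecast of 18.0 kcal/mol for the barrier in electronic energy above the complex of the two partners at ωB97M-V/def2-TZVP//B3LYP-D3(BJ)/def2-SVP in the gas phase came out 5.9 kcal/mol too low.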